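How large, and of which sign, is the difference between the barriers of this step from two kinds of calculation on one set of geometries, does the step go with its class, and what allowance does a next step of that class need? In the drawing `[H]/N=[C:9](\[O:5]C)[CH2:7][CH:2]=C>>N=[C:9]=[CH2:7].C=[CH:2][O:5]C`, C9 carries a methoxy group through O5, an imine nitrogen with its hydrogen, and the methylene carbon C7, and next to C7 stands a vinyl group whose inner carbon is C2. In this step, as in every member of its class, a carbon-oxygen bond forms, a carbon-carbon bond breaks, a carbon-oxygen bond breaks and a carbon-carbon single bond becomes a double bond; the members are steps that start from one molecule, all from two public data sets and recomputed here. Of a structure only the changing bonds, and which of them have an atom in common, decide on membership; 10 non-hydrogen atoms is the largest member's size. The reactant `[H]/N=[C:9](/[CH2:7][CH:2]=C)[O:5]C` is a methyl imidate, one molecule, and C2 bears one hydrogen and a double bond to a terminal methylene. The step splits this molecule in two. C2-O5 forms, joining the inner vinyl carbon to the methoxy oxygen. C7-C2 breaks, which cuts the vinyl group from the methylene carbon. C9-O5 breaks, which takes the methoxy group off the imine carbon. C7-C9 rises to a double bond. At the saddle point C2, O5, C9 and C7 form a ring of four atoms. The products are the ketenimine `[CH2:7]=[C:9]=N`, whose C9 now bears double bonds to C7 and to nitrogen, and methyl vinyl ether `C=[CH:2][O:5]C`, whose C2 now bears O5. The geometries come from B3LYP-D3(BJ)/def2-SVP; the barriers, electronic energies in the gas phase, count from the minimum at the reactant end of the path. -0.1 kcal/mol: by so much this step's barrier moves from B3LYP/def2-SVP, 94.5 kcal/mol, to B3LYP-D3(BJ)/def2-SVP, 94.4 kcal/mol. Its class, 343 steps computed alike, has a median of -0.1 kcal/mol for that change, with eight of ten from -0.8 kcal/mol to +0.4 kcal/mol: this step lies inside that span. The class's median move is small, -0.1 kcal/mol, so it is the allowance that counts; take the barrier at B3LYP/def2-SVP of a next step computed alike and add the median of its class; the barrier at B3LYP-D3(BJ)/def2-SVP should lie within 0.7 kcal/mol of that: in the class itself that held for eight of ten or more of the steps. If nothing is added, this step's barrier at B3LYP/def2-SVP is 0.1 kcal/mol off the one at B3LYP-D3(BJ)/def2-SVP; once the median is added the distance is 0.0 kcal/mol (the sum: 94.4 kcal/mol): within the allowance. This step is one of the 343 steps counted.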